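At the reactant end of the path, before any bond has started to change, two molecules are present, each as drawn on the left of the reaction. The reaction as drawn is `N#C[C:4]1=[CH:7]CCCC1.C[C:2](=[O:5])[O:8][OH:1]>>N#C[C@:4]12CCCC[C@H:7]1[O:1]2.C[C:2]([OH:5])=[O:8]`. The step drawn here, read from left to right, is an epoxidation of an alkene by a peracid (the Prilezhaev reaction).

What is the alkene here? It is a cyclohexene: a six-membered carbon ring that holds one double bond, between C4 and C7. C4 bears a cyano group and has no hydrogen on it. C7 bears one hydrogen. Four methylene groups complete the ring, one of them bonded to C4 and one bonded to C7. The cyano group appears in none of the bond changes of this step.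

What is the oxidant? It is peracetic acid. C2 bears a methyl group, a doubly bonded oxygen, O5, and a singly bonded oxygen, O8. O8 is joined to a second oxygen, O1, and O1 carries the hydrogen H1. The chain from C2 runs through O8 and O1 and ends at H1.

Which bonds form? Three do. C4-O1 and C7-O1 are new bonds, and they tie O1 to both carbons of the alkene. H1-O5 is the third new bond, and it joins the hydrogen to the carbonyl oxygen of the same molecule.

Which bonds break? Two do. O1-O8 breaks, which is the link between the two oxygens of the peroxy chain. O1-H1 breaks as well, so O1 parts from both of the atoms it held in the peracid.

Which bonds change their order? C4-C7 drops to a single bond. C2-O5 drops to a single bond, and O8-C2 rises to a double bond. The carbon-oxygen double bond at C2 thus passes from O5 to O8.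

What stands at the product end? One product is the epoxide `N#C[C@:4]12CCCC[C@H:7]1[O:1]2`, a three-membered ring of two carbons and one oxygen, fused to the six-membered carbon ring. In it, C4 bears the cyano group and C7 bears its hydrogen, and O1 bridges the two. The other product is acetic acid, `C[C:2](=[O:8])[OH:5]`, in which C2 bears the methyl group, O5 carries the former H1, and O8 is the doubly bonded oxygen.

How far a bond has come means the share that it has made of its change in Wiberg bond order between the path's two ends; energies are electronic, at B3LYP-D3(BJ)/def2-SVP, in the gas phase, counted from the complex of the two partners. This step's barrier is 23.6 kcal/mol and its reaction energy -47.9 kcal/mol. The saddle point has C4-O1 at 2.21 Å (bond order 0.23), C7-O1 at 1.89 Å (bond order 0.40), H1-O5 at 1.59 Å (bond order 0.17), O1-H1 at 1.02 Å (bond order 0.69) and O1-O8 at 1.85 Å (bond order 0.50).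

On the mean the several forming and breaking bonds have come 29% of their way at the saddle point; the 120 steps of its class computed alike show a median of 28%, eight of ten between 23% and 32%: this step lies inside that span. Halved at the median of their reaction energies, -52.6 kcal/mol, these steps show a median of 27% at the saddle points of the more downhill half and of 29% in the other half: in this class the bonds have come less far at the saddle points of the more downhill steps; this step is of the less downhill half. Three classes computed alike, in the order of their median reaction energies, each with that median and with the median of how far the bonds have come at its saddle points: this step's own class, 120 steps: -52.6 kcal/mol, 28%; 195 steps of the kind a rearrangement of an isocyanide to a nitrile: -19.3 kcal/mol, 61%; 408 steps of the kind a cheletropic loss of sulfur dioxide from a 3-sulfolene to a diene: +1.1 kcal/mol, 54%. A next step of this step's class has 5 points to allow for around the class's median: eight of ten or more of its steps keep within that; less far the more downhill that next step is. At the more reliable ωB97M-V/def2-TZVP the median reaction energy for the cheletropic loss of sulfur dioxide from a 3-sulfolene to a diene would be about +14 kcal/mol in place of +1.1 kcal/mol.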